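Start with the bonds that have to be made and broken, and read them by their atom labels in the reaction as drawn: `CC[C@H:7]1[C:3](=O)[C:4](OC)=[C:6]1OC>>CC/[CH:7]=[C:6](/OC)[C:4](OC)=[C:3]=O`. The step drawn here, read from left to right, is an electrocyclic ring opening of a cyclobutenone to a vinylketene. Which bond is lost? C3-C7 breaks. Which bond is new? Between the labelled atoms there is none: no pair of them is joined on the right that was apart on the left. What, then, do you see on the left? You see a four-membered ring of C3, C4, C6 and C7, with a carbonyl group at C3 and a double bond between C4 and C6. And on the right? You see an open chain: C3-C4 rises to a double bond, C4-C6 drops to a single bond, and C6-C7 rises to a double bond. C3 now ends the chain as the central carbon of the ketene, double-bonded to both C4 and its oxygen. What sits at the reacting atoms? C4 and C6 each carry a methoxy group. C7 carries an ethyl group and one hydrogen; it is a stereocentre in the ring, and in the chain its ethyl group is drawn across the double bond from the methoxy group on C6.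

Electronic energies in the gas phase are used throughout; by reaction energy is meant the difference between the minima at the two ends of the path; both levels are run on one set of geometries, from B3LYP-D3(BJ)/def2-SVP. At B3LYP-D3(BJ)/def2-SVP this step's reaction energy is 19.5 kcal/mol; at B3LYP-D3(BJ)/def2-TZVP it is 16.6 kcal/mol; the shift is -2.9 kcal/mol. Within the class, over 127 counted steps, the shift has its median at -1.7 kcal/mol; -2.2 kcal/mol to -1.0 kcal/mol holds eight of ten; this step, one of those counted, lies under that span. For a further step in this class, the estimate of the reaction energy at B3LYP-D3(BJ)/def2-TZVP is the value at B3LYP-D3(BJ)/def2-SVP less 1.7 kcal/mol, with a margin of 0.7 kcal/mol, that span's farthest reach from its median; that margin is on the change of level alone. On this step: 19.5 kcal/mol less 1.7 kcal/mol gives 17.8 kcal/mol; at B3LYP-D3(BJ)/def2-TZVP the calculation gives 16.6 kcal/mol; the difference, 1.2 kcal/mol, is outside the margin.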